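In `Clc1ccc(/[CH:7]=[S+:3]/[O-:4])cc1.OC[C:8]#[CH:9]>>OC[C:8]1=[CH:9][C@H:7](c2ccc(Cl)cc2)[S:3][O:4]1` the two bonds to make are C7-C9 and O4-C8. C7-S3 drops to a single bond, and C9-C8 goes from triple to double. The terminal carbon C9 ends up bonded to C7, while O4 ends up bonded to C8, the carbon carrying the hydroxymethyl group. S3 links C7 and O4 in the product. Read round the drawing, the product holds a five-membered ring.

That reaction has a 4-chlorophenyl group on C7. The other member starts from `CC(C)/[CH:7]=[S+:3]/[O-:4]`, with an isopropyl group in that place, and its partner is again `[CH:9]#[C:8]CO`. The swap therefore sits right on a reacting atom: C7 takes one of the two new bonds and also carries the group that was changed. O4 and C8 stand further off, at the other end of the forming ring.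

As someone deciding which substrate to try, I have a few plain questions. What does swapping the group on C7 do to the barrier? Does the swap show up at the bond made on C7, or at the bond made on O4 as well? Where does the step end?

Energies come in at this point. The setting, unless another is named: electronic energy, ωB97M-V/def2-TZVP//B3LYP-D3(BJ)/def2-SVP, the gas phase, with a barrier measured from the separated molecules. For the swap itself, from the isopropyl member to the 4-chlorophenyl member the barrier in electronic energy above the separated molecules at ωB97M-V/def2-TZVP//B3LYP-D3(BJ)/def2-SVP in the gas phase goes down by 2.5 kcal/mol, from 15.9 kcal/mol to 13.4 kcal/mol.

Now the two transition states, one at a time. The bond orders are of Wiberg's kind, in the IAO basis and the charges are IAO charges, at B3LYP-D3(BJ)/def2-SVP. The changed carbon comes up for inspection now: how does C7-C9 stand against O4-C8 in each member? At the transition state of the isopropyl member, C7-C9 is further along than O4-C8, and at the transition state of the 4-chlorophenyl member, C7-C9 is further along than O4-C8. And where on the path do these structures stand? The transition state is early in both members. Beyond that, the two members are about the same in the mean share of their change in bond order that the two forming bonds have made, the charge on C7, the charge on C9 and the charge on C8, all at the transition state.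

How evenly are the two new bonds being made? The synchronicity at the transition state of the isopropyl member, 0.58, is smaller than that at the transition state of the 4-chlorophenyl member, 0.67.

O4 is the atom at the other end of the forming ring, so its charge is worth a look in each member. The isopropyl member has a charge of -0.76 e on O4 at the transition state of the isopropyl member, and the 4-chlorophenyl member has a charge of -0.74 e on O4 at the transition state of the 4-chlorophenyl member.

Then the end of the step, with the five-membered ring closed. The reaction energy in electronic energy between the separate, relaxed molecules of the two sides at ωB97M-V/def2-TZVP//B3LYP-D3(BJ)/def2-SVP in the gas phase for the isopropyl member, -55.9 kcal/mol, is lower than that for the 4-chlorophenyl member, -54.8 kcal/mol.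

One more look at the barriers comes from the method that supplied the geometries: the barrier in electronic energy above the separated molecules at B3LYP-D3(BJ)/def2-SVP in the gas phase for the isopropyl member, 2.6 kcal/mol, and that for the 4-chlorophenyl member, 2.4 kcal/mol, are about the same.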